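Two bonds have to be made in `C1COC([C:3]#[N+:9][S-:2])O1.C1C[C:1](=[O:4])C1>>C1C[C:1]2(C1)[C:3](C1OCCO1)=[N:9][S:2][O:4]2`: C3-C1 and S2-O4. No atom leaves, and all atoms of both partners end up in one molecule. C1-O4, the carbonyl bond of the ketone, drops to a single bond, and C3-N9, a triple bond as drawn, becomes a double bond. The chain of C3, N9 and S2 supplies two ends, C3 and S2, which take up the new bonds, and the two atoms of the carbonyl group, C1 and O4, are their partners. N9 stays bonded to both C3 and S2. In `[S-:2][N+:9]#[C:3]C1OCCO1` the formal charges stand on N9 and S2, positive on nitrogen and negative on sulfur, and `C1C[C:1]2(C1)[O:4][S:2][N:9]=[C:3]2C1OCCO1` is drawn with no formal charge. The product holds a five-membered ring of two carbons, nitrogen, sulfur and oxygen, and this ring shares one carbon with the four-membered ring of the ketone. The acetal ring attached to C3 takes no part in the drawn bond changes.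

The step drawn here, read from left to right, is a 1,3-dipolar cycloaddition of a nitrile sulfide to a carbonyl group. This way round is one of two ways in which these two partners could add; calculation alone does not settle which way such partners take in an experiment.

Three questions are open. How high does the saddle point stand? From which starting point is that height counted? And how far does the number move when the same structures are taken to other levels?

Throughout, unless something else is named, an energy here is an electronic energy at ωB97M-V/def2-TZVP on geometries from B3LYP-D3(BJ)/def2-SVP in the gas phase and a barrier is counted from the separated molecules. The climb to the saddle point comes out as a 20.2 kcal/mol barrier at ωB97M-V/def2-TZVP//B3LYP-D3(BJ)/def2-SVP in the gas phase, in electronic energy, above the separated molecules. Between the separated molecules and the saddle point lies a minimum at the reactant end of the path, where the two partners are held in a complex. The same saddle point also carries a 28.4 kcal/mol barrier at ωB97M-V/def2-TZVP//B3LYP-D3(BJ)/def2-SVP in the gas phase, in electronic energy, above the complex of the two partners. Two zeros now stand side by side for one saddle point. As for the distance between them, counted from the complex of the two partners the barrier in electronic energy at B3LYP-D3(BJ)/def2-SVP in the gas phase is 11.1 kcal/mol higher than counted from the separated molecules. The depth of the complex is no sharp number here: in a double-zeta basis close partners borrow each other's basis functions, and that lowers both the complex and the transition state by a few kcal/mol against the separated molecules.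

The next thing to vary is the level of theory, on unchanged structures. The barrier in electronic energy above the separated molecules in the gas phase, always with the saddle point and the minima on both sides as optimised at B3LYP-D3(BJ)/def2-SVP, comes to 14.1 kcal/mol at B3LYP-D3(BJ)/def2-SVP, 23.8 kcal/mol at B3LYP/6-31G(d), 20.5 kcal/mol at M06-2X/6-311+G(d,p), 22.0 kcal/mol at M06-2X/def2-TZVP and 20.2 kcal/mol at ωB97M-V/def2-TZVP. Each of these values can be set against the level of the geometries. Going from B3LYP-D3(BJ)/def2-SVP to B3LYP/6-31G(d)//B3LYP-D3(BJ)/def2-SVP, in electronic energy in the gas phase, raises the barrier, counted from the separated molecules, by 9.7 kcal/mol. Likewise, going from B3LYP-D3(BJ)/def2-SVP to M06-2X/6-311+G(d,p)//B3LYP-D3(BJ)/def2-SVP, in electronic energy in the gas phase, raises the barrier, counted from the separated molecules, by 6.4 kcal/mol, and going from B3LYP-D3(BJ)/def2-SVP to M06-2X/def2-TZVP//B3LYP-D3(BJ)/def2-SVP, in electronic energy in the gas phase, raises the barrier, counted from the separated molecules, by 7.9 kcal/mol.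

Where does the step lead? The step has a reaction energy of -18.5 kcal/mol at ωB97M-V/def2-TZVP//B3LYP-D3(BJ)/def2-SVP in the gas phase, in electronic energy, between the minima at the two ends of the path. The same path has a reaction energy of -5.8 kcal/mol at B3LYP-D3(BJ)/def2-SVP in the gas phase, in electronic energy, between the minima at the two ends of the path.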